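Notes to self: reactant end of the path, no bond has started to change yet, and two separate molecules are present. The labelled step: `CC[C:9]#[N+:1][N-:3]C.C[C:2]#[CH:8]>>CC[c:9]1[n:1][n:3](C)[cH:8][c:2]1C`. The nitrile imine is `CCC#[N+][N-]C`, the alkyne is `C#CC`, and the product is `CCc1nn(C)cc1C`. The step drawn here, read from left to right, is a 1,3-dipolar cycloaddition of a nitrile imine to an alkyne.

Atom by atom, then, starting with the nitrile imine. C9 carries an ethyl group and is drawn with a triple bond to N1. N1 bears the formal positive charge and is bonded to C9 and N3, with no substituent of its own. N3 bears the formal negative charge and carries a methyl group. The alkyne is propyne: C2 carries a methyl group, C8 carries a hydrogen, and C2-C8 is the drawn triple bond.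

Now what has to happen. C9-C2 forms, and this new bond joins the ethyl-bearing carbon of the nitrile imine to the methyl-bearing carbon of the alkyne. N3-C8 forms, and this new bond joins the methyl-bearing nitrogen to the hydrogen-bearing alkyne carbon. Those are the two bonds that form, and with both in place a ring closes. Going round the product ring: C9, N1, N3, C8, C2, back to C9, five ring atoms, and the molecule is a pyrazole. Nothing leaves, and no bond is cut through. The drawn triple bond C9-N1 ends as a bond of that ring, the drawn triple bond C2-C8 likewise, and N1-N3, drawn single on the left, is a ring bond on the right. The formal charges on N1 and N3 are gone in the product as drawn.

Substituents, for later reference. The ethyl group, both methyl groups and the hydrogen stay on the atoms that carry them in the reactants. In the product the ethyl group on C9 and the methyl group on C2 therefore sit on neighbouring ring atoms, the methyl group on N3 neighbours the hydrogen on C8, and N1 stays bare. In the saddle-point structure the reacting atoms C9, N1, N3, C8 and C2 form a ring of five atoms.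

Counted from the complex of the two partners, the energies are electronic, at B3LYP-D3(BJ)/def2-SVP in the gas phase; how far a bond has come is measured by the share made of its change in Wiberg bond order from end to end of the path. 9.5 kcal/mol is the barrier, -105.9 kcal/mol the reaction energy. At the saddle point C9-C2 measures 2.37 Å (bond order 0.21) and N3-C8 measures 2.39 Å (bond order 0.20). At the saddle point the two forming bonds have come 16% of their way on the mean; its class, 149 steps computed alike, has a median of 15%, with eight of ten from 13% to 17%: this step lies at the upper edge of that span, within a point of its end. Up to a reaction energy of -107.9 kcal/mol, their median, these steps make up the more downhill half, with saddle points at a median of 14%; the other half at 16%: 2 points apart, the more downhill half the less far along, but step by step the tie is weak (a correlation of +0.44 between reaction energy and progress; under +0.50): in this class the two halves do not part clearly; this step is of the less downhill half. Three classes, computed alike and ordered by their median reaction energies, each with that median and, behind it, the median of how far the bonds have come at its saddle points: this step's class, 149 steps: -107.9 kcal/mol, 15%; a 1,3-dipolar cycloaddition of a nitrone to an alkene, 415 steps: -20.9 kcal/mol, 39%; an ester pyrolysis (syn elimination of an acid from a carboxylic or carbonic ester), 54 steps: +9.6 kcal/mol, 53%. On a next step of this step's class allow for 2 points to either side of the class's median: eight of ten or more of its steps lie within that.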